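`C[N:4]([C:9](CC#N)=[O:5])[SiH:1](C)C`

Could you take me through this step atom by atom: what is attached where, and which bonds change?

Gladly, and we start with the groups on the reacting atoms. Nitrogen N4 carries three partners on the left: a methyl group, the silicon Si1 and the carbonyl carbon C9. The whole reaction as drawn is `C[N:4]([C:9](CC#N)=[O:5])[SiH:1](C)C>>C/[N:4]=[C:9](\CC#N)[O:5][SiH:1](C)C`.

The step drawn here, read from left to right, is a 1,3-shift of a silyl group from nitrogen to oxygen.

Take the left-hand molecule in detail. It is an amide whose nitrogen bears a silyl group and no hydrogen. Si1 has one hydrogen and two methyl groups of its own, and its fourth bond goes to N4. C9 has a double bond to O5, a single bond to N4 and a bond to a methylene carbon, and that methylene carbon bears the cyano group.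

The right-hand molecule is a silyl imidate. Its new bond is Si1-O5, and Si1-N4 is gone. N4-C9 rises to a double bond, and C9-O5 drops to a single bond. O5, a terminal oxygen on the left, now bridges C9 and Si1. N4 ends up with two neighbours, C9 and its methyl group.

The comparison is of electronic energies in the gas phase; reaction energies are differences between the reactant and the product, each at its lowest located minimum; only the level of the energy changes: the geometries are those of B3LYP-D3(BJ)/def2-SVP.

At B3LYP-D3(BJ)/def2-SVP this step's reaction energy is 5.9 kcal/mol; at B3LYP-D3(BJ)/def2-TZVP it is 4.3 kcal/mol: a shift of -1.6 kcal/mol.

Over 198 counted steps of this class, the median shift is -1.7 kcal/mol and eight of ten fall between -2.3 kcal/mol and -1.5 kcal/mol; this step is among those counted and lies inside that span.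

For a further step of this class, take 1.7 kcal/mol off the value at B3LYP-D3(BJ)/def2-SVP, and the result estimates its reaction energy at B3LYP-D3(BJ)/def2-TZVP, allowing 0.6 kcal/mol (how far the span above reaches from its median); it is the shift's spread that the margin measures: how near either level comes to the true value is another matter.

For this step the rule yields 5.9 kcal/mol less 1.7 kcal/mol, that is 4.2 kcal/mol, where B3LYP-D3(BJ)/def2-TZVP gives 4.3 kcal/mol, a gap of 0.1 kcal/mol, inside the margin.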